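Bonds to break in `CN(C)[C@@H]1C[C@H:2]2[N:5]=[N:3][C@:9]1(C)[N:8]=[N:4]2>>CN(C)[C@@H]1C[CH:2]=[N:5][N:3]=[C:9]1C.[N:4]#[N:8]`: C9-N8 and N4-C2. No new link appears between atoms that were apart; every other change is a change of order in a bond that already exists.

Reading the reactant properly. C2 and C9 are the two bridgeheads of a bicyclic skeleton, and three bridges of two atoms each run between them. One bridge is N3 and N5, doubly bonded to each other. The second is N4 and N8, also doubly bonded to each other, with N4 on C2 and N8 on C9. The third is all carbon: a methylene on C2 and a methine on C9, and the methine carries the dimethylamino group. C2 has one hydrogen and C9 has a methyl group. Each pair of bridges closes a six-membered ring, giving three such rings that share the bridgeheads.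

Now the bookkeeping. Cut C9-N8 and N4-C2 and the whole N4, N8 bridge leaves the skeleton as `[N:4]#[N:8]`, one reactant giving two products. Between those two nitrogens the bond goes from double to triple, which is the change at N8-N4. C9 and C2 have each lost a nitrogen neighbour. C9-N3 rises to a double bond, C2-N5 rises to a double bond, and N5-N3 drops to a single bond. Check at N3: a double bond and a single bond on the reactant side, a single bond and a double bond on the product side, with only the partners swapped. N5 works the same way. No drawn structure has a formal charge.

What stays behind is `C[C:9]1=[N:3][N:5]=[CH:2]C[C@H]1N(C)C`: one six-membered ring of C2, N5, N3, C9, the methine and the methylene. The methine keeps its hydrogen and its dimethylamino group, and the methylene keeps both hydrogens; none of their bonds changes.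

How high is the saddle point linking the bicyclic reactant to these two products?

Energies are electronic, at B3LYP-D3(BJ)/def2-SVP; the barrier is counted from the minimum at the reactant end of the path; each number in a solvent rests on single points at the gas-phase geometries and is set against the gas phase; 0.5 kcal/mol or less counts as about the same.

The calculation gives this step a barrier of 11.1 kcal/mol in the gas phase.

Acetonitrile lowers the barrier by 0.3 kcal/mol in the conductor-like model and raises it by 0.1 kcal/mol in SMD: both count as about the same as in the gas phase.

Toluene lowers the barrier by 0.1 kcal/mol in the conductor-like model and raises it by 0.1 kcal/mol in SMD: both count as about the same as in the gas phase.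

In the conductor-like model the barrier comes out about the same in acetonitrile and in toluene: 0.2 kcal/mol apart.

By charge is meant the IAO charge.

As drawn, the labelled atoms are the bridgehead carbons C2 and C9 and the four bridge nitrogens N3, N4, N5 and N8, and the bonds changing at them are C9-N8, N4-C2, C9-N3, N8-N4, C2-N5 and N5-N3.

Signs aside, the labelled atoms bear about as much charge at the transition state as at the reactant end of the path.

Take 100 steps computed alike whose labelled atoms bear about as much charge, signs aside, at the transition state: acetonitrile in the conductor-like model lowers the barrier in 55 of them, leaves it about the same in 33 and raises it in 12; this step is among the 33 with about the same barrier; in SMD acetonitrile leaves this step's barrier about the same.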